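In `C=C[N:6](N)[O:5][CH:3]=C>>C=C[N+:6](N)([O-:5])[CH:3]=C`, N6-C3 forms and C3-O5 breaks. In this step, as in every member of its class, a carbon-nitrogen bond forms and a carbon-oxygen bond breaks; the members are steps that start from one molecule, all from two public data sets and recomputed here. Membership goes by the changing bonds and by which of them share an atom, not by what else the molecule bears; the largest member has 10 non-hydrogen atoms. The reactant is an open chain of seven non-hydrogen atoms, with no ring and no formal charge. At its centre stands N6, a nitrogen with three neighbours: a vinyl group, an amino group and O5. O5 is an oxygen with two neighbours, and it links N6 to C3. C3 is the inner carbon of a second vinyl group; besides O5 it bears one hydrogen and a double bond to a terminal methylene carbon. N6 and C3 are both neighbours of O5, and they share no bond in the reactant. In the step, the vinyl group on O5 passes to N6. In the product, N6 bears four substituents, namely the two vinyl groups, the amino group and O5, and carries a formal positive charge. O5 is now a terminal oxygen with a single neighbour, N6, and a formal negative charge. Gas phase, electronic energies, barriers from the minimum at the reactant end of the path; the geometries come from B3LYP-D3(BJ)/def2-SVP. -0.5 kcal/mol: by so much this step's barrier moves from B3LYP/def2-SVP, 53.8 kcal/mol, to B3LYP-D3(BJ)/def2-SVP, 53.3 kcal/mol. Its class, 120 steps computed alike, has a median of -0.8 kcal/mol for that change, with eight of ten from -1.8 kcal/mol to -0.2 kcal/mol: this step lies inside that span. Here the allowance outweighs the class's median move, -0.8 kcal/mol; for a next step computed alike expect the barrier at B3LYP-D3(BJ)/def2-SVP within 1.0 kcal/mol of its barrier at B3LYP/def2-SVP plus the class's median: it held in eight of ten or more of these steps. This step's own barriers, 53.8 kcal/mol at B3LYP/def2-SVP and 53.3 kcal/mol at B3LYP-D3(BJ)/def2-SVP, differ by 0.5 kcal/mol; with the median added the sum reads 53.0 kcal/mol and misses by 0.3 kcal/mol: within the allowance. This step is itself among the 120 steps counted.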